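`C[Si](C)(C)[C@H:4]1[CH:3]=[CH:9][O:7]1>>C[Si](C)(C)/[CH:4]=[CH:3]\[CH:9]=[O:7]`

`N#Cc1cccc([C@@H:4]2[CH:3]=[CH:9][O:7]2)c1>>N#Cc1cccc(/[CH:4]=[CH:3]\[CH:9]=[O:7])c1`

As drawn, from left to right, either reaction is a four-electron ring opening of a 2H-oxete.

The single change between the two structures is the group on C4: the trimethylsilyl member carries a trimethylsilyl group there, the 3-cyanophenyl member a 3-cyanophenyl group. Each reactant is a four-membered ring of C4, C3, C9 and O7, with one oxygen and three carbons. C3 and C9 are joined by a double bond, and O7 links C9 to C4. C4 is the one saturated ring atom; it is a stereocentre and bears one hydrogen besides its group. In the trimethylsilyl member, silicon is bonded directly to C4. In the 3-cyanophenyl member, a carbon of the benzene ring is bonded directly to C4, and the cyano group stands meta to that carbon. The changed group thus sits on a reacting atom, one end of the bond that breaks. In both reactions O7-C4 breaks, and no bond forms between atoms that were unbonded. O7-C9 rises to a double bond, C3-C4 rises to a double bond, and C9-C3 drops to a single bond. Each product is an open-chain unsaturated aldehyde, with the carbonyl at C9 and the group on C4 cis to C9 across C3-C4.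

A gap is called only where it is larger than 1.0 kcal/mol; the zero of both barriers is the reactant at its lowest located minimum; the barriers are given in electronic energy, in the gas phase; the energies at both levels rest on the geometries optimised at B3LYP-D3(BJ)/def2-SVP. For the trimethylsilyl member the barrier at B3LYP-D3(BJ)/def2-SVP is 23.8 kcal/mol, for the 3-cyanophenyl member it is 24.9 kcal/mol: the trimethylsilyl member has the lower barrier, by 1.1 kcal/mol. At B3LYP-D3(BJ)/def2-TZVP the calculation gives 22.3 kcal/mol for the trimethylsilyl member and 23.0 kcal/mol for the 3-cyanophenyl member, a gap of 0.7 kcal/mol: too close to call. Between B3LYP-D3(BJ)/def2-SVP and B3LYP-D3(BJ)/def2-TZVP the two barriers move by -1.5 kcal/mol (the trimethylsilyl member) and -1.9 kcal/mol (the 3-cyanophenyl member); the gap between the two, counted as the 3-cyanophenyl member's barrier less the trimethylsilyl member's, changes from +1.1 kcal/mol to +0.7 kcal/mol, by 0.4 kcal/mol. Among 367 counted pairs that 263 reactions of the class form, the median size of a barrier's move is 1.8 kcal/mol, that of a gap's move 0.3 kcal/mol; 0.6 kcal/mol or less is the move of eight gaps in ten; where the gap is called at B3LYP-D3(BJ)/def2-SVP, in 295 pairs, the order holds at B3LYP-D3(BJ)/def2-TZVP in 290, turns in none and is too close to call in 5; the count takes in this pair too. Turning to a further pair of the class, the gap at B3LYP-D3(BJ)/def2-TZVP is usually found within 0.6 kcal/mol of the gap at B3LYP-D3(BJ)/def2-SVP; a barrier by itself moves by 1.8 kcal/mol in the median, at least twice as far as a gap (0.3 kcal/mol); these numbers leave aside how near either level comes to the truth. This pair's own move of the gap, 0.4 kcal/mol, lies within the 0.6 kcal/mol that covers eight cases of ten; the pair's order, called at B3LYP-D3(BJ)/def2-SVP, comes too close to call at B3LYP-D3(BJ)/def2-TZVP.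

How often such an estimate holds was counted on some computed cases of the class; for further cases it may hold less often.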